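When somebody quotes "the barrier" of a step like this one, which number do they mean?

Let us take it slowly, and start with the drawing: `[CH:3]#[N+:2][O-:6].O=C1C=CC(=O)[CH:5]=[C:1]1F>>O=C1C=CC(=O)[C@@H:5]2[O:6][N:2]=[CH:3][C@:1]12F`. In the small molecule, C3 carries one hydrogen and is triply bonded to N2. N2 has a positive formal charge and holds O6, which has a negative formal charge. The other partner is a six-membered ring with two carbonyl groups. In that ring C1 carries fluorine, C5 carries hydrogen, a double bond joins the two, and each is bonded to a carbonyl carbon. Two bonds form, C3-C1 and O6-C5, and a five-membered ring closes through C1, C3, N2, O6 and C5. C1-C5 drops to a single bond, and C3-N2 is drawn triple on the left and double on the right.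

The step drawn here, read from left to right, is a 1,3-dipolar cycloaddition of a nitrile oxide to an alkene.

So there is one saddle point to talk about. How high is it? What becomes of that height in another kind of energy, at another level of theory, or in a solvent?

A starting convention comes before any number: what follows is electronic energy at ωB97M-V/def2-TZVP on geometries from B3LYP-D3(BJ)/def2-SVP in the gas phase, with each barrier counted from the separated molecules, wherever nothing else is named. On that footing, the calculation finds a barrier of 15.5 kcal/mol in electronic energy above the separated molecules at ωB97M-V/def2-TZVP//B3LYP-D3(BJ)/def2-SVP in the gas phase.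

Now walk through the kinds of energy. Adding zero-point energy brings a barrier of 16.6 kcal/mol in electronic energy with zero-point energy above the separated molecules at ωB97M-V/def2-TZVP//B3LYP-D3(BJ)/def2-SVP in the gas phase. Enthalpy comes with a barrier of 15.6 kcal/mol in enthalpy above the separated molecules at ωB97M-V/def2-TZVP//B3LYP-D3(BJ)/def2-SVP in the gas phase.

The free energy of activation is the difference in Gibbs free energy between the saddle point and the separated molecules in their standard state. In its harmonic form it appears as a barrier of 27.9 kcal/mol in free energy (harmonic, 1 atm) above the separated molecules at ωB97M-V/def2-TZVP//B3LYP-D3(BJ)/def2-SVP in the gas phase. Grimme's treatment of the low modes brings a barrier of 28.1 kcal/mol in free energy (low modes after Grimme, 1 atm) above the separated molecules at ωB97M-V/def2-TZVP//B3LYP-D3(BJ)/def2-SVP in the gas phase. The standard state is the next choice, and the harmonic treatment then comes out as a barrier of 26.0 kcal/mol in free energy (harmonic, 1 M) above the separated molecules at ωB97M-V/def2-TZVP//B3LYP-D3(BJ)/def2-SVP in the gas phase. With the low modes treated after Grimme on that same standard state, the figure is a barrier of 26.2 kcal/mol in free energy (low modes after Grimme, 1 M) above the separated molecules at ωB97M-V/def2-TZVP//B3LYP-D3(BJ)/def2-SVP in the gas phase.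

Next, keep the geometries and change the method. The barrier in electronic energy above the separated molecules in the gas phase, always with the saddle point and the minima on both sides as optimised at B3LYP-D3(BJ)/def2-SVP, comes to 11.2 kcal/mol at B3LYP-D3(BJ)/def2-SVP, 9.2 kcal/mol at B3LYP-D3(BJ)/6-31G(d), 12.7 kcal/mol at PBE0-D3(BJ)/def2-TZVP, 15.7 kcal/mol at ωB97X-D/6-311+G(d,p) and 15.5 kcal/mol at ωB97M-V/def2-TZVP. Each of these can also be set against the level of the geometries. To begin with, going from B3LYP-D3(BJ)/def2-SVP to B3LYP-D3(BJ)/6-31G(d)//B3LYP-D3(BJ)/def2-SVP, in electronic energy in the gas phase, lowers the barrier, counted from the separated molecules, by 2.0 kcal/mol. Then, going from B3LYP-D3(BJ)/def2-SVP to PBE0-D3(BJ)/def2-TZVP//B3LYP-D3(BJ)/def2-SVP, in electronic energy in the gas phase, raises the barrier, counted from the separated molecules, by 1.5 kcal/mol. Finally, going from B3LYP-D3(BJ)/def2-SVP to ωB97X-D/6-311+G(d,p)//B3LYP-D3(BJ)/def2-SVP, in electronic energy in the gas phase, raises the barrier, counted from the separated molecules, by 4.5 kcal/mol.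

Two solvents remain, each treated by two continuum models. Going from the gas phase to a conductor-like polarizable continuum model of acetonitrile at B3LYP-D3(BJ)/def2-SVP, in electronic energy, raises the barrier, counted from the separated molecules, by 1.3 kcal/mol. With the second model, going from the gas phase to the SMD (solvation model based on density) continuum model of acetonitrile at B3LYP-D3(BJ)/def2-SVP, in electronic energy, moves the barrier, counted from the separated molecules, by 0.7 kcal/mol: the two values count as about the same. The other solvent comes next: going from the gas phase to a conductor-like polarizable continuum model of toluene at B3LYP-D3(BJ)/def2-SVP, in electronic energy, moves the barrier, counted from the separated molecules, by 0.7 kcal/mol: the two values count as about the same. Its second model completes the round: going from the gas phase to the SMD (solvation model based on density) continuum model of toluene at B3LYP-D3(BJ)/def2-SVP, in electronic energy, moves the barrier, counted from the separated molecules, by 0.9 kcal/mol: the two values count as about the same.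

And where does the step lead? The step ends with a reaction energy that comes to -22.9 kcal/mol in electronic energy between the minima at the two ends of the path at B3LYP-D3(BJ)/def2-SVP in the gas phase. The step shows a reaction energy that comes to -32.2 kcal/mol in electronic energy between the minima at the two ends of the path at ωB97M-V/def2-TZVP//B3LYP-D3(BJ)/def2-SVP in the gas phase.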